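`C/[CH:7]=[N:2]/O.N#[C:1][O:3]N`

On one side stands an oxime: C7 carries a methyl group and one hydrogen and is double-bonded to N2, and N2 carries a hydroxyl group. On the other side, C1 is the carbon of a cyano group and is bonded to O3, and O3 bears an amino group. The reaction as drawn is `C/[CH:7]=[N:2]/O.N#[C:1][O:3]N>>C[CH:7]([N:2](O)[C:1]#N)[O:3]N`. N2-C1 forms, C7-O3 forms, O3-C1 breaks, and C7-N2 drops to a single bond. At the transition state the reacting atoms form a ring of four atoms.

What could one expect from these structures? The forecaster reasoned that the lone pair of N2 would attack C1 as the leading motion. It expected O3 to leave C1 only once C1 had begun to pyramidalize, mistaking the geometry: a linear cyano carbon bends toward trigonal planar when attacked. C7 should then capture O3, and the forecaster argued that C7 would be iminium-like by that moment. The forecaster concluded that N2-C1 would change before C7-O3. It pictured the changes as strongly staggered, and it expected a path in two stages. The forecaster judged that the transition state should be central. It reasoned that N2-C1 would be advanced there while the transfer of O3 would have hardly started. The forecaster expected the height of the barrier to come from three sources: a neutral closed-shell molecule attacking the cyano group without catalysis, the four-atom arrangement, and the loss of the oxime conjugation.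

Where do the atoms stand low on the climb? What follows is electronic energy at B3LYP-D3(BJ)/def2-SVP in the gas phase wherever nothing else is named, with each barrier counted from the complex of the two partners. Bond orders are Wiberg bond orders in the IAO basis. Take the three bonds N2-C1, C7-O3 and O3-C1: 1% into the stretch of the path in which the bonds change, the electronic energy at B3LYP-D3(BJ)/def2-SVP in the gas phase stands at 23.3 kcal/mol above the complex of the two partners; N2-C1 is 2.25 Å long (bond order 0.09), C7-O3 is 2.67 Å long (0.00), O3-C1 is 1.31 Å long (1.12).

Where does the transition state lie? The transition state comes at 56% of the stretch of the path in which the bonds change. The blind forecast that the transition state would be central holds: judged by how far the bond changes have come, the transition state is central. At the transition state, C7-O3 is less advanced than N2-C1, and at the transition state, O3-C1 is further along than C7-O3.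

How high is that saddle? The calculation finds a 54.4 kcal/mol barrier in electronic energy above the complex of the two partners at B3LYP-D3(BJ)/def2-SVP in the gas phase. Beside it stands a 57.5 kcal/mol barrier in electronic energy above the complex of the two partners at ωB97M-V/def2-TZVP//B3LYP-D3(BJ)/def2-SVP in the gas phase. For the height of the climb, the blind forecast of 37.0 kcal/mol for the barrier in electronic energy above the complex of the two partners at B3LYP-D3(BJ)/def2-SVP in the gas phase was 17.4 kcal/mol too low.

Do N2-C1 and C7-O3 change together or one after the other? The blind forecast that N2-C1 would change before C7-O3 along the path holds: along the path N2-C1 changes before C7-O3. N2-C1 is half changed at 37% of the stretch of the path in which the bonds change, and C7-O3 is half changed at 68% of that stretch. The blind forecast that the path would run in two stages does not hold: the path has a single stage.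

What has become of the oxygen bridge? Now take O3-C1 and C7-O3 once more: 76% into the stretch of the path in which the bonds change, the electronic energy at B3LYP-D3(BJ)/def2-SVP in the gas phase stands at 45.1 kcal/mol above the complex of the two partners; N2-C1 is 1.40 Å long (bond order 1.02), C7-O3 is 1.89 Å long (0.60), O3-C1 is 1.98 Å long (0.21).

The point at 76% of that stretch is not the path's end: its energy stands 49.6 kcal/mol above the minimum at the product end of the path. The calculation assigns the step a reaction energy in electronic energy between the minima at the two ends of the path at B3LYP-D3(BJ)/def2-SVP in the gas phase that comes to -4.5 kcal/mol.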